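In the reaction drawn as `CCC[CH2:5][OH:3].C1CC1[N:7]=[CH2:1]>>CCC[CH:5]=[O:3].C1CC1[NH:7][CH3:1]`, a propyl chain sits on C5, next to the hydroxyl oxygen O3, and a cyclopropyl ring sits on N7, next to the methylene end C1 of the carbon-nitrogen double bond. The step drawn here, read from left to right, is an uncatalysed transfer of two hydrogens from an alcohol to an imine. On the left stand two molecules. The alcohol `CCC[CH2:5][OH:3]` is butanol: its C5 carries O3, H5, a second hydrogen and the propyl chain, and its O3 carries H3. The imine `[CH2:1]=[N:7]C1CC1` has two hydrogens on C1 and the cyclopropyl ring on N7. On the right stand the aldehyde `CCC[CH:5]=[O:3]`, which is butanal, and the amine `[CH3:1][NH:7]C1CC1`. H5 passes from C5 to C1: H5-C5 breaks and H5-C1 forms. H3 passes from O3 to N7: O3-H3 breaks and H3-N7 forms. C5-O3 rises to a double bond, and C1-N7 drops to a single bond. In the aldehyde, C5 carries O3, the propyl chain and one hydrogen. In the amine, C1 is a methyl group, and N7 bears C1, the former H3 and the cyclopropyl ring. One set of geometries, optimised at B3LYP-D3(BJ)/def2-SVP, serves both levels; electronic energies in the gas phase are used throughout; reaction energies are differences between the separate, relaxed molecules of the two sides. This step's reaction energy reads -7.0 kcal/mol at M06-2X/def2-TZVP and -8.4 kcal/mol at ωB97M-V/def2-TZVP: the reaction energy shifts by -1.4 kcal/mol. In this class, with 168 steps counted, the same change of level shifts the reaction energy by -1.2 kcal/mol in the median, by -1.6 kcal/mol to -0.9 kcal/mol in eight of ten; this step, one of those counted, lies inside that span. Given a further step of the class, the reaction energy at ωB97M-V/def2-TZVP is estimated as the one at M06-2X/def2-TZVP less 1.2 kcal/mol, usually to within 0.4 kcal/mol (how far the span above reaches from its median); that margin is on the change of level alone. Applied to this step, the rule turns -7.0 kcal/mol into -8.2 kcal/mol (less 1.2 kcal/mol), where ωB97M-V/def2-TZVP gives -8.4 kcal/mol; the difference, 0.2 kcal/mol, is inside the margin.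

How often such an estimate holds was counted on some computed cases of the class; for further cases it may hold less often.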